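In `C[C:9]1=[CH:8][CH:3]=[C:2](c2ccc(Cl)cc2)[CH2:7][S:4](=O)(=O)[CH2:5]1>>C[C:9](/[CH:8]=[CH:3]\[C:2](c1ccc(Cl)cc1)=[CH2:7])=[CH2:5].O=[S:4]=O`, the bonds to be broken are C7-S4 and C5-S4, and the double bonds to be made, each between two carbons already joined, are C7-C2, C3-C8 and C9-C5. As drawn, from left to right, this step is a cheletropic loss of sulfur dioxide from a 2,7-dihydrothiepine 1,1-dioxide to a hexa-1,3,5-triene whose middle double bond is cis along the chain.

The reactant is a single molecule, a seven-membered ring of six carbon atoms and one sulfur atom. S4 carries two oxygen atoms, each by a double bond, and its two ring neighbours are C7 and C5. These are methylene carbons, each bearing two hydrogen atoms. C7 is bonded to C2, which carries a para-chlorophenyl group, and C5 is bonded to C9, which carries a methyl group. C2 and C9 bear no hydrogen, while C3 and C8 bear one hydrogen atom each. The ring's two carbon-carbon double bonds are C2-C3 and C8-C9, linked through the single bond C3-C8 as a conjugated diene.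

The product side holds two separate molecules. One is sulfur dioxide, in which S4 is bonded to two oxygen atoms and to no carbon. The other is an open chain of six carbon atoms, running C5, C9, C8, C3, C2, C7, with C5 and C7 as its two methylene ends and with no bond between them. Along this chain, C2-C3 drops to a single bond, and C8-C9 drops to a single bond.

One set of geometries, optimised at B3LYP-D3(BJ)/def2-SVP, serves both levels; each reaction energy is taken between the separate, relaxed molecules of the two sides; all energies are electronic energies in the gas phase. At B3LYP/def2-SVP this step's reaction energy is 13.0 kcal/mol; at B3LYP-D3(BJ)/def2-SVP it is 22.3 kcal/mol, a shift of +9.3 kcal/mol. Over 137 counted steps of this class, the median shift is +8.9 kcal/mol, with eight of ten between +8.4 kcal/mol and +9.9 kcal/mol; this step, one of those counted, lies inside that span. Given a further step of the class, add 8.9 kcal/mol to the value at B3LYP/def2-SVP, and the result estimates its reaction energy at B3LYP-D3(BJ)/def2-SVP, allowing 1.0 kcal/mol, that span's farthest reach from its median; what the margin covers is the shift's spread among the counted steps, not the error of either level. This step by the rule: 13.0 kcal/mol plus 8.9 kcal/mol comes to 21.9 kcal/mol, against 22.3 kcal/mol at B3LYP-D3(BJ)/def2-SVP, 0.4 kcal/mol away, inside the margin.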